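On seeing the two structures, the forecaster thought of a double hydrogen hand-over from a saturated molecule to an alkene. The drawing is `C[CH:5]=[CH2:8].N[CH:7](N)[CH3:6]>>N[C:7](N)=[CH2:6].C[CH2:5][CH3:8]`. In it H7 sits on C7, the carbon that carries both amino groups, and H6 sits on the neighbouring methyl carbon C6. The alkene carbons are C5, which bears the methyl group, and the methylene end C8. As drawn, H7-C7 breaks and H6-C6 breaks, while C5-H7 forms and C8-H6 forms. The products are `C=C(N)N` and `CCC`. The reacting atoms make a ring of six atoms at the transition state.

The forecaster reasoned that loosening two carbon-hydrogen bonds while the new double bond is only partly there should be costly. It thought that the two amino groups on C7 would weaken the bond to H7 and would help the developing double bond of the donor. The methyl hydrogen H6 was thought to have no such help, so that side of the transfer was expected to be the expensive one. Weighing the two sides, the forecaster expected a barrier under that of a plain alkane donor but still a high one. The forecaster judged H7 to be the more mobile hydrogen, so its bond to C7 should be stretched further than the bond of H6 to C6. The forecaster assumed that the bonds made and the bonds lost would roughly cancel in energy, so the transition state should lie in the middle of the path.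

Now to the calculation, beginning with names: partner A is `[CH3:6][CH:7](N)N`, which bears H7, C6, C7 and H6, and partner B is `[CH2:8]=[CH:5]C`, which bears C5 and C8. The geometry of the saddle point comes before any energy. At the start, the optimised structures have H7-C7 at 1.11 Å at the reactant end of the path and H6-C6 at 1.10 Å. In the six-atom ring the bond from the diamino carbon to its hydrogen appears as H7-C7 at 1.45 Å at the transition state. On that distance, the forecast of 1.45 Å for H7-C7 is exactly the calculated value and counts as a hit. The methyl side of partner A comes next, where the saddle point shows H6-C6 at 1.29 Å. The forecast of 1.36 Å for H6-C6 is 0.07 Å longer than the calculated value and counts as a hit. On the alkene side the two new contacts are C5-H7 at 1.29 Å and C8-H6 at 1.51 Å.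

Distances are one way to look at the ring; bond orders are another. For what comes next, the bond orders are of Wiberg's kind, in the IAO basis and the charges are IAO charges, at B3LYP-D3(BJ)/def2-SVP. By that count H7-C7 has covered 59% of the way to its product bond order at the transition state, and H6-C6 has covered 40% of the way to its product bond order. For the two bonds being made, C5-H7 has covered 58% of the way to its product bond order, and C8-H6 has covered 38% of the way to its product bond order. Over the whole set, the four forming and breaking bonds have made 49% of their change in bond order on average, and the computed structure has a synchronicity of 0.87 at the transition state. Regarding where the saddle point lies on the path, the blind forecast that the transition state would be central holds: the transition state is central.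

A synthetic chemist will also ask which of the two molecules pays for reaching this geometry. For the energies, energies are given in electronic energy at M06-2X/def2-TZVP//B3LYP-D3(BJ)/def2-SVP in the gas phase, unless something else is named, and a barrier is counted from the separated molecules. Splitting the climb into its parts, the 50.3 kcal/mol of electronic energy to distort partner A, the 17.7 kcal/mol of electronic energy to distort partner B and the electronic interaction energy of -26.4 kcal/mol between them add up to the barrier of 41.6 kcal/mol in electronic energy above the separated molecules at B3LYP-D3(BJ)/def2-SVP in the gas phase. Some charge moves across the ring as well: partner A has given up 0.17 e of charge at the transition state. From one side of the equation to the other, the computed result is a reaction energy of -10.3 kcal/mol in electronic energy between the separate, relaxed molecules of the two sides at M06-2X/def2-TZVP//B3LYP-D3(BJ)/def2-SVP in the gas phase. At this level the reaction runs further downhill than the forecaster assumed in expecting the bonds made and lost to roughly cancel.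

What remains is the height of the climb itself. One of the single-point methods yields a barrier of 52.7 kcal/mol in electronic energy above the separated molecules at ωB97M-V/def2-TZVP//B3LYP-D3(BJ)/def2-SVP in the gas phase. The other gives a barrier of 52.0 kcal/mol in electronic energy above the separated molecules at M06-2X/def2-TZVP//B3LYP-D3(BJ)/def2-SVP in the gas phase. Against that figure, the blind forecast of 45.0 kcal/mol for the barrier in electronic energy above the separated molecules at M06-2X/def2-TZVP//B3LYP-D3(BJ)/def2-SVP in the gas phase lies 7.0 kcal/mol under the calculated value.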